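How far have the two new bonds come when this step reaches its saddle point?

Start from the drawing: `CCOC(=O)/[CH:9]=[S+:6]/[O-:3].CS[CH:5]=[CH2:1]>>CCOC(=O)[C@H:9]1[S:6][O:3][CH2:1][C@H:5]1SC`.

The step drawn here, read from left to right, is a 1,3-dipolar cycloaddition of a sulfine (a thiocarbonyl oxide) to an alkene. This sulfine has two forms, and this step starts from the one with the larger group on carbon across from the oxygen; its barrier and reaction energy count from that form alone.

Partner A is `CCOC(=O)/[CH:9]=[S+:6]/[O-:3]`, which bears O3, S6 and C9, and partner B is `[CH2:1]=[CH:5]SC`, which bears C1 and C5. In partner A, C9 carries the ester group and one hydrogen and is double-bonded to S6; S6 is bonded to O3, with the formal plus on S6 and the formal minus on O3. In partner B, C5 carries the methylthio group and C1 is the methylene end of the double bond. Two bonds form, C9-C5 and O3-C1, and a five-membered ring closes through C9, S6, O3, C1 and C5. In the same step C9-S6 and C5-C1 each drop to a single bond. Open questions for me: does the path stop at an intermediate on the way, how far has each bond come at the saddle point, and which partner hands electrons to which?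

The path has a single stage. Its saddle point is endo, with the ester carbonyl group s-trans to the C9-S6 double bond and the five reacting atoms in a ring. The optimised structure has a single imaginary frequency of 470i cm-1 and C9-C5 at 2.36 Å and O3-C1 at 1.95 Å at the transition state.

Bonds next, with a note to self on the numbers: the charges are IAO charges and the bond orders are of Wiberg's kind, in the IAO basis, at B3LYP-D3(BJ)/def2-SVP. The two new links show C9-C5 with a bond order of 0.31 at the transition state and O3-C1 with a bond order of 0.45. Among the old bonds, the structure has C9-S6 with a bond order of 1.25, C5-C1 with a bond order of 1.43 and S6-O3 with a bond order of 1.11. Put as progress along the path, C9-C5 has made 32% of its change in bond order, and O3-C1 has made 46% of its change in bond order. The two forming bonds have made 39% of their change in bond order on average, and the transition state is early.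

Which partner hands over electrons? Partner B has given up 0.21 e of charge at the transition state. And the frontier orbitals of the two partners? The gap from the HOMO of partner A to the LUMO of partner B at B3LYP-D3(BJ)/def2-SVP, 7.6 eV, is larger than the gap from the HOMO of partner B to the LUMO of partner A at B3LYP-D3(BJ)/def2-SVP, 2.6 eV.

Now the energies: unless the sentence names something else, read every energy as electronic energy at PBE0-D3(BJ)/def2-TZVP on geometries from B3LYP-D3(BJ)/def2-SVP in the gas phase and every barrier as measured from the complex of the two partners. What does it cost to bend each partner into shape? The electronic distortion energy of partner B at B3LYP-D3(BJ)/def2-SVP in the gas phase, 9.4 kcal/mol, is smaller than that of partner A, 14.8 kcal/mol. Between the bent partners, the calculation finds an electronic interaction energy of -17.0 kcal/mol between the two distorted partners at the transition state at B3LYP-D3(BJ)/def2-SVP in the gas phase.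

How high is the step? The calculation gives a 22.2 kcal/mol barrier above the complex of the two partners, in electronic energy at PBE0-D3(BJ)/def2-TZVP//B3LYP-D3(BJ)/def2-SVP in the gas phase. And where does it end? The path closes with a reaction energy of -26.1 kcal/mol between the minima at the two ends of the path, in electronic energy at PBE0-D3(BJ)/def2-TZVP//B3LYP-D3(BJ)/def2-SVP in the gas phase.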